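What exactly happens to the atoms of this ring when it gives off carbon monoxide?

Start with what the drawing shows: `COC(=O)[C:6]1=[C:7](C2CC2)[N:10](C)[C:5](=[O:1])[C:2]1=[O:9]>>COC(=O)[C:6](/[C:7](C1CC1)=[N:10]/C)=[C:2]=[O:9].[C-:5]#[O+:1]`.

The step drawn here, read from left to right, is a loss of carbon monoxide from a pyrrole-2,3-dione to an imidoylketene.

Take the reactant, `COC(=O)[C:6]1=[C:7](C2CC2)[N:10](C)[C:5](=[O:1])[C:2]1=[O:9]`, group by group. It is a five-membered ring made of C2, C5, N10, C7 and C6. N10 carries a methyl group and stands between C5 and C7. C7 carries a cyclopropyl group, and C6 carries a methyl ester group. C6 and C7 are joined by the ring's carbon-carbon double bond. C2 and C5 are two neighbouring carbonyl carbons, with O9 on C2 and O1 on C5, and C5 is the carbonyl carbon bonded to N10.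

Now read across the arrow. Two bonds break, N10-C5 and C5-C2, and these are the two ring bonds at C5. C5 leaves with O1 as `[C-:5]#[O+:1]`, where C5-O1 is drawn as a triple bond, with the formal negative charge on C5 and the formal positive charge on O1. The other product, `C/[N:10]=[C:7](/[C:6](=[C:2]=[O:9])C(=O)OC)C1CC1`, is an open chain. N10-C7 rises to a double bond, which makes C7 an imine carbon. C6-C7 drops to a single bond. C2-C6 rises to a double bond, and C2, with O9 on it, is the central carbon of the ketene. At the ketene's other end, C6 bears the methyl ester group and C7.

The barriers told here are electronic energies, all at B3LYP-D3(BJ)/def2-SVP; as its zero a barrier has the reactant at its lowest located minimum; the geometries are those optimised in the gas phase, and a solvent model enters by single-point energies on them.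

This step's barrier stands at 53.0 kcal/mol in a conductor-like polarizable continuum model of acetonitrile and at 54.4 kcal/mol in the SMD (solvation model based on density) continuum model of acetonitrile; that makes a shift of +1.4 kcal/mol.

With 245 steps of this class counted, the shift of the barrier has +1.6 kcal/mol as its median and +1.3 kcal/mol to +1.9 kcal/mol as the span of eight in ten; this step is one of the counted; it lies within that span.

When a further step of the class is taken up, the estimate of the barrier in the SMD model of acetonitrile is the value in the conductor-like model of acetonitrile plus 1.6 kcal/mol, in most cases within 0.3 kcal/mol, the farthest that the span runs from its median; what the margin covers is the shift's spread among the counted steps, not a model's error.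

For the step at hand, 53.0 kcal/mol plus 1.6 kcal/mol gives 54.6 kcal/mol; the barrier computed in the SMD model of acetonitrile is 54.4 kcal/mol; the gap, 0.2 kcal/mol, lies inside the margin; without the 1.6 kcal/mol of the rule the gap is 1.4 kcal/mol.

How often such an estimate holds was counted on some computed cases of the class; for further cases it may hold less often.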